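How does this four-membered lactone come apart, and how high is the barrier for that step?

Let us begin with the drawing: `CC[C@@:2]1(CC(=O)OC)[CH2:9][C:5](=O)[O:3]1>>CC[C:2](CC(=O)OC)=[CH2:9].O=[C:5]=[O:3]`. The reactant holds a four-membered ring of three carbons and one oxygen. Walking round that ring, C2 is bonded to O3, O3 to C5, C5 to C9, and C9 back to C2. C2 carries two groups outside the ring: an ethyl group and a methylene that leads on to a methyl ester. It is a stereocentre as drawn. C9 is a plain ring methylene, with two hydrogens and no other group. C5 is a carbonyl carbon: besides O3 and C9 it holds a doubly bonded oxygen. O3 is the ring oxygen of the lactone, the singly bonded oxygen that links C5 to C2.

Now look at the right-hand side of the arrow. Two molecules stand there, carbon dioxide and an alkene that still bears the ester. Carbon dioxide holds C5, O3 and the old carbonyl oxygen. The alkene holds C2 and C9, with the ethyl group and the ester arm still on C2, and C9 is now a terminal methylene. Compare the two sides bond by bond. C9-C5 breaks. C2-O3 breaks. C9-C2 rises to a double bond. O3-C5 rises to a double bond. The ring atoms thus part as two pairs, and no bond forms between atoms that were apart in the reactant. C2 has three neighbours on the right-hand side. The ethyl group and the ester group keep their connections on both sides of the arrow. The drawing covers one reaction step, from the ring to the two products, with one saddle point between them.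

Energies are electronic, at B3LYP-D3(BJ)/def2-SVP; the barrier is counted from the minimum at the reactant end of the path; each number in a solvent rests on single points at the gas-phase geometries and is set against the gas phase; 0.5 kcal/mol or less counts as about the same. The calculation finds a barrier of 34.6 kcal/mol in the gas phase for this step. With the conductor-like model, acetonitrile lowers the barrier by 4.2 kcal/mol; toluene lowers it by 2.1 kcal/mol. With SMD, acetonitrile lowers the barrier by 3.9 kcal/mol; toluene lowers it by 1.7 kcal/mol. Which of the two continuum models is used, the conductor-like one or SMD, moves the barrier by no more than 0.5 kcal/mol for either solvent. Charges are IAO charges. The labelled atoms are C2, O3, C5 and C9 of the drawn ring: C9-C5 and C2-O3 break, C9-C2 rises to a double bond and O3-C5 rises to a double bond. At the transition state the labelled atoms bear 0.28 e more charge, signs aside, than at the reactant end of the path. Of every 100 of the 2,962 steps computed alike whose labelled atoms bear over 0.10 e more charge, signs aside, at the transition state, acetonitrile in the conductor-like model lowers the barrier in 71, leaves it about the same in 20 and raises it in 9: this step is one of the 71 with the lower barrier; in SMD acetonitrile lowers this step's barrier.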